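Which bonds have to be made and broken in `C[O:7][C:4][CH2:9]c1cccnc1>>C[O:7]/[CH:4]=[CH:9]/c1cccnc1`? H9-C4 forms and H9-C9 breaks. As drawn, from left to right, this step is a 1,2-shift of hydrogen in a singlet carbene.

Let us read the two sides slowly, and I want you to keep the labels in front of you. On the left stands `C[O:7][C:4][CH2:9]c1cccnc1`. What does C4 carry there? Count its neighbours and you find two: the oxygen O7 and the carbon C9. It carries no hydrogen at all. This is the carbene carbon. O7 carries a methyl group, and you can now name what sits on the carbene carbon: a methoxy group.

And the atom next door? C9 has four neighbours: C4, H9, a second hydrogen and a pyridine ring. That ring has six atoms, one of them a nitrogen. The ring carbon bonded to C9 stands meta to the ring nitrogen. You therefore have a methoxy group on the atom that receives the hydrogen and a pyridine ring on the atom that gives it up.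

Now go to the right, to `C[O:7]/[CH:4]=[CH:9]/c1cccnc1`. What has become of C4? It has three neighbours now: O7, H9 and C9. What has become of C9? It has three neighbours too: C4, its second hydrogen and the pyridine ring. C9-C4 rises to a double bond. The product is an alkene with one hydrogen on each of its two carbons, the methoxy group at one end and the pyridine ring at the other.

What, then, has moved? Only H9 has changed its partner, going from C9 to the neighbouring C4. Compare the remaining atoms on the two sides and you see that each keeps its neighbours. O7 is bonded to C4 on both sides, and the ring is bonded to C9 on both sides. The methyl group stays on O7, and the ring keeps its six atoms.

A bond's progress is the share made of its change in Wiberg bond order from end to end of the path; the energies, electronic, in the gas phase, at B3LYP-D3(BJ)/def2-SVP, count from the minimum at the reactant end of the path. This step's barrier is 18.6 kcal/mol and its reaction energy -55.1 kcal/mol. At the saddle point H9-C4 measures 1.32 Å (bond order 0.45) and H9-C9 measures 1.33 Å (bond order 0.45). On the mean the two forming and breaking bonds have come 49% of their way at the saddle point; the 74 steps of its class computed alike show a median of 48%, eight of ten between 38% and 52%: this step lies inside that span. Up to a reaction energy of -53.6 kcal/mol, their median, these steps make up the more downhill half, with saddle points at a median of 44%; the other half at 51%: in this class the bonds have come less far at the saddle points of the more downhill steps; this step is of the more downhill half. Three classes, computed alike and ordered by their median reaction energies, each with that median and, behind it, the median of how far the bonds have come at its saddle points: this step's class, 74 steps: -53.6 kcal/mol, 48%; a 1,3-dipolar cycloaddition of a nitrone to an imine, 39 steps: -12.6 kcal/mol, 44%; a 1,3-borotropic shift of an allylboron compound, 52 steps: +5.4 kcal/mol, 54%. Eight of ten or more of the steps of this step's class keep within 10 points of its median; allow for as much on a next step of the class; less far the more downhill that next step is.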